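`C[N+:7](=[CH2:5])[N-:3]C(=O)C(F)(F)F.CO[CH:4]=[CH2:2]`

Bonds to make: C5-C2 and N3-C4, in `C[N+:7](=[CH2:5])[N-:3]C(=O)C(F)(F)F.CO[CH:4]=[CH2:2]>>CO[C@H:4]1[N:3](C(=O)C(F)(F)F)[N:7](C)[CH2:5][CH2:2]1`.

As drawn, from left to right, this step is a 1,3-dipolar cycloaddition of an azomethine imine to an alkene.

Partner A is `[CH2:5]=[N+:7](C)[N-:3]C(=O)C(F)(F)F`, which bears N3, C5 and N7, and partner B is `[CH2:2]=[CH:4]OC`, which bears C2 and C4.

In partner A, C5 is a methylene end double-bonded to N7. N7 carries a methyl group and the formal plus charge, and N3 carries the formal minus charge and a carbonyl group bearing a trifluoromethyl group. In partner B, C2 is the bare methylene end of the double bond and C4 carries the methoxy group. C5-N7 drops to a single bond, C2-C4 drops to a single bond, and the product is a five-membered ring.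

Open questions: does one of the two new bonds run ahead of the other? Which pairing of frontier orbitals lies closer? What does bending each partner cost? How high is the barrier, and where does the step end?

Start with the exo transition state, a saddle point with a single imaginary frequency of 417i cm-1. Its geometry has C5-C2 at 2.01 Å and N3-C4 at 2.67 Å at the transition state. The finished ring has a C5-C2 distance of 1.53 Å at the product end of the path and an N3-C4 distance of 1.48 Å.

The bond orders are of Wiberg's kind, in the IAO basis, at B3LYP-D3(BJ)/def2-SVP. How far has each forming bond come? C5-C2 stands at 49% of its change in bond order at the transition state, and N3-C4 stands at 13% of its change in bond order. Along the path C5-C2 changes before N3-C4. And the two drawn double bonds? The saddle point has C5-N7 with a bond order of 1.32 at the transition state and C2-C4 with a bond order of 1.42. Over the whole path, along the path the bonds change in one stage, and the transition state is early. The saddle point carries a synchronicity of 0.42 at the transition state.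

Now the energies. Here the level is ωB97X-D/def2-SVP//B3LYP-D3(BJ)/def2-SVP in the gas phase, energies are told in electronic energy and a barrier is measured from the separated molecules, save where something else is named. How high is the climb? The calculation gives a barrier that comes to 3.1 kcal/mol above the separated molecules, in electronic energy at ωB97X-D/def2-SVP//B3LYP-D3(BJ)/def2-SVP in the gas phase.

Next, the frontier orbitals: the gap from the HOMO of partner B to the LUMO of partner A at B3LYP-D3(BJ)/def2-SVP, 4.1 eV, is smaller than the gap from the HOMO of partner A to the LUMO of partner B at B3LYP-D3(BJ)/def2-SVP, 7.8 eV.

And the cost of reaching that shape? The electronic distortion energy of partner B at B3LYP-D3(BJ)/def2-SVP in the gas phase, 7.9 kcal/mol, is smaller than that of partner A, 17.7 kcal/mol. Against this stands an electronic interaction energy of -25.0 kcal/mol between the two distorted partners at the transition state at B3LYP-D3(BJ)/def2-SVP in the gas phase.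

Where does the step end? The ring closes with a reaction energy that comes to -54.8 kcal/mol between the separate, relaxed molecules of the two sides, in electronic energy at ωB97X-D/def2-SVP//B3LYP-D3(BJ)/def2-SVP in the gas phase. On the same geometries the more reliable ωB97M-V/def2-TZVP gives this step a barrier of 7.1 kcal/mol and a reaction energy of -48.4 kcal/mol.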